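`C[Se@@:9]([CH2:8][C:3](c1ccccc1)=[CH2:5])=[O:2]`

A ring of five atoms carries the change at the transition state: Se9, O2, C5, C3 and C8. The step as drawn is `C[Se@@:9]([CH2:8][C:3](c1ccccc1)=[CH2:5])=[O:2]>>C[Se:9][O:2][CH2:5][C:3](c1ccccc1)=[CH2:8]`. On the left, Se9 carries the methyl group, C8 and a double bond to O2. On the right, Se9 carries the methyl group and O2, and O2 is joined to C5. The phenyl group stays on C3 on both sides.

C5-O2 forms and C8-Se9 breaks. C3-C8 rises to a double bond, while C5-C3 and Se9-O2 each drop to a single bond. The step drawn here, read from left to right, is a [2,3]-sigmatropic rearrangement of an allylic sulfoxide or selenoxide (the Mislow-Evans type).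

How high is the barrier of this step? Which kind of energy does that word stand for, and from which point is the count made? Unless something else is named, an energy here is an electronic energy at ωB97M-V/def2-TZVP on geometries from B3LYP-D3(BJ)/def2-SVP in the gas phase, and a barrier is counted from the reactant at its lowest located minimum. For the saddle point of this step, the calculation gives a 17.6 kcal/mol barrier in electronic energy above the reactant at its lowest located minimum at ωB97M-V/def2-TZVP//B3LYP-D3(BJ)/def2-SVP in the gas phase.

Where does the barrier stand once the bare electronic energy gives way to the other kinds? Zero-point energy is the vibrational energy that a molecule keeps even in its lowest vibrational state. With that term included, the step has a 17.0 kcal/mol barrier in electronic energy with zero-point energy above the reactant at its lowest located minimum at ωB97M-V/def2-TZVP//B3LYP-D3(BJ)/def2-SVP in the gas phase. Next in line comes a 16.7 kcal/mol barrier in enthalpy above the reactant at its lowest located minimum at ωB97M-V/def2-TZVP//B3LYP-D3(BJ)/def2-SVP in the gas phase. The free energy enters as an 18.2 kcal/mol barrier in free energy (harmonic, 1 atm) above the reactant at its lowest located minimum at ωB97M-V/def2-TZVP//B3LYP-D3(BJ)/def2-SVP in the gas phase.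

What do the low modes do to that figure? Their separate treatment yields a 17.7 kcal/mol barrier in free energy (low modes after Grimme, 1 atm) above the reactant at its lowest located minimum at ωB97M-V/def2-TZVP//B3LYP-D3(BJ)/def2-SVP in the gas phase.

And what does the standard state do? For the harmonic treatment, the change of standard state leads to an 18.2 kcal/mol barrier in free energy (harmonic, 1 M) above the reactant at its lowest located minimum at ωB97M-V/def2-TZVP//B3LYP-D3(BJ)/def2-SVP in the gas phase. For the treatment of the low modes, it leads to a 17.7 kcal/mol barrier in free energy (low modes after Grimme, 1 M) above the reactant at its lowest located minimum at ωB97M-V/def2-TZVP//B3LYP-D3(BJ)/def2-SVP in the gas phase.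

From where else can the count begin? The step also has a 16.9 kcal/mol barrier in electronic energy above the minimum at the reactant end of the path at ωB97M-V/def2-TZVP//B3LYP-D3(BJ)/def2-SVP in the gas phase.

Where does the step lead, once O2 is bonded to C5?

The step has a -14.6 kcal/mol reaction energy in electronic energy between the minima at the two ends of the path at ωB97M-V/def2-TZVP//B3LYP-D3(BJ)/def2-SVP in the gas phase.

The calculation also gives a -19.1 kcal/mol reaction energy in electronic energy between the minima at the two ends of the path at B3LYP-D3(BJ)/def2-SVP in the gas phase.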